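Which bonds change in the step `COc1ccccc1C[CH:6]=[O+:5][BH3-:3]>>COc1ccccc1C[CH2:6][O:5][BH2:3]`, and what barrier does it have?

The H3-C6 bond has to be made and the B3-H3 bond has to be broken. The step drawn here, read from left to right, is a hydride shift from boron to carbon in the Lewis adduct of a borane and a carbonyl compound.

The reactant `[BH3-:3][O+:5]=[CH:6]Cc1ccccc1OC` carries three hydrogens on B3, and H3 is one of them; the other two stay on B3 throughout. As drawn, B3 bears a formal negative charge. B3 is joined to O5, which bears a formal positive charge and is doubly bonded to C6. Besides O5, C6 carries one hydrogen and a methylene group. That methylene group links C6 to a benzene ring of six carbons, and the ring carbon next to the point of attachment bears a methoxy group. None of the bonds in the benzene ring, the methoxy group or the methylene group changes, and no ring is made or lost in this step.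

B3 and C6 are both attached to O5, so H3 passes from one neighbour of O5 to the other. One bond forms and one bond breaks, and the C6-O5 bond drops to a single bond.

In the product `[BH2:3][O:5][CH2:6]Cc1ccccc1OC`, the new bond is H3-C6: C6 now bears two hydrogens, the methylene group and O5. O5 is neutral and has two neighbours, C6 and B3. B3 is neutral as drawn, bears two hydrogens and has three neighbours in all.

Geometries from B3LYP-D3(BJ)/def2-SVP; on them electronic energies in the gas phase, barriers from the reactant at its lowest located minimum. Between B3LYP/def2-SVP and B3LYP-D3(BJ)/def2-SVP this step's barrier moves by -0.6 kcal/mol: from 16.6 kcal/mol to 16.0 kcal/mol. Of its class 120 steps are computed alike: for them that move has a median of -1.0 kcal/mol, and eight of ten lie between -1.9 kcal/mol and -0.5 kcal/mol: this step lies inside that span. For a next step of this class computed alike: add the class's median to the barrier at B3LYP/def2-SVP and allow for 0.9 kcal/mol: in eight of ten or more of these steps the sum lay that near the barrier at B3LYP-D3(BJ)/def2-SVP. For this step too the sum came within the allowance: 15.6 kcal/mol, 0.4 kcal/mol from its barrier at B3LYP-D3(BJ)/def2-SVP; without the median added the miss is 0.6 kcal/mol; this step is one of the 120 steps counted.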